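In `CC(C)(C)O[C:1](=[CH2:4])[CH-:7][N+:3]#[C:6]C>>CC(C)(C)O[C:1]1=[CH:7][N:3]=[C:6](C)[CH2:4]1` the one bond that has to be made is C6-C4, and no pair of atoms bonded on the left comes apart on the right. The step drawn here, read from left to right, is a 1,5-electrocyclisation of a C-vinyl nitrile ylide. The reactant is an open chain: the terminal methylene carbon C4 is doubly bonded to C1, C1 is singly bonded to C7, C7 is singly bonded to N3, and N3 is triply bonded to C6. It carries two formal charges, minus on C7 and plus on N3. The product is a neutral isomer of the reactant, a ring of five members, four carbons and one nitrogen, closed by the new bond between the two ends of the chain. In that ring C1-C4 drops to a single bond and C7-C1 rises to a double bond, while the carbon-nitrogen triple bond of the reactant appears as a double bond. A tert-butoxy group stands on C1, a methyl group stands on C6, and C7 bears one hydrogen.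

A reaction energy here is the product side's energy less the reactant side's, taken between the reactant and the product, each at its lowest located minimum; in this class one molecule becomes another; the geometries, the harmonic frequencies and the energies all come from one level, B3LYP-D3(BJ)/def2-SVP in the gas phase; each species counts as an ideal gas at 1 atm, 298.15 K. This step has an electronic reaction energy of -40.1 kcal/mol; in free energy it stands at -36.7 kcal/mol: a correction of +3.4 kcal/mol. Of this correction +1.3 kcal/mol is zero-point energy and thermal enthalpy and +2.1 kcal/mol the entropy term. Over 14,077 computed steps of every class in which one molecule becomes another (up to 26 non-hydrogen atoms), the corrections centre on a median of 0.0 kcal/mol, with four in five between -1.7 kcal/mol and +2.8 kcal/mol; for any such step of a class not counted here the electronic reaction energy stands as the estimate; margin 2.8 kcal/mol. Narrowed to this class (99 counted steps) the median correction is +3.4 kcal/mol and four in five fall between +2.6 kcal/mol and +4.0 kcal/mol; this step's own correction lies inside that range. On a further step of the class the estimate of the reaction energy in free energy is its electronic reaction energy plus 3.4 kcal/mol, give or take 0.8 kcal/mol (how far that range reaches from its median); both margins are on the correction between the two kinds of energy, neither on the level's own error. This step by the coarser rule: -40.1 kcal/mol unchanged, against -36.7 kcal/mol from the calculation, a gap of 3.4 kcal/mol, outside that rule's margin of 2.8 kcal/mol. The class's rule on this step: -40.1 kcal/mol plus 3.4 kcal/mol gives -36.7 kcal/mol, which is the computed value to the tenth; the nearer estimate is the class's. This step's electronic reaction energy is better taken from ωB97M-V/def2-TZVP, which on the same geometries gives -48.4 kcal/mol.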